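The first thought on seeing the two structures would be that the two ends of the nitrogen chain should differ strongly. The step as drawn is `CC(=O)[N-:2]/[N+:6](C)=[N:5]/C(F)(F)F.Br[C:3]#[CH:9]>>CC(=O)[N:2]1[N:6](C)[N:5](C(F)(F)F)[C:3](Br)=[CH:9]1`. As drawn, from left to right, this step is a 1,3-dipolar cycloaddition of an azimine to an alkyne. Partner A is `CC(=O)[N-:2]/[N+:6](C)=[N:5]/C(F)(F)F`, which bears N2, N5 and N6, and partner B is `[CH:9]#[C:3]Br`, which bears C3 and C9. In the drawing, N2 bears the acetyl group and a formal negative charge, N6 stands in the middle with a methyl group and a formal positive charge, and N5 bears the trifluoromethyl group. C3 bears the bromine and C9 a hydrogen. Two bonds form, N2-C9 and N5-C3, and a five-membered ring closes.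

The forecaster reasoned that the acetyl group would spread the negative charge of N2 and that N2 would remain the nucleophilic end. The forecaster judged N5 the weaker nucleophile because the trifluoromethyl group and the positive charge on N6 would pull down its lone pair. The forecaster argued that the bromine would have to swing away as C3 rehybridizes, and that this would keep N5-C3 long at the saddle point. N2-C9 should therefore be the shorter forming bond, while N5-C3 should stay noticeably longer. For the climb, the forecaster expected a reactive dipole and an electronic cost of moderate size. The trifluoromethyl group should deactivate one end of the dipole, and the bromine should make the alkyne a sluggish partner. The cost of bringing two molecules together should come on top of that. The forecaster pictured one forming bond advanced and the other still long, with the alkyne only partly bent. It concluded that the transition state would be central.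

Geometry comes next, now from the calculation. The path runs in one stage. The optimised saddle point has N2-C9 measuring 2.10 Å at the transition state. The forecast of 2.05 Å for N2-C9 is 0.05 Å shorter than the calculated value and counts as a hit. The other forming bond appears as N5-C3 measuring 2.31 Å. The forecast of 2.35 Å for N5-C3 is 0.04 Å longer than the calculated value and counts as a hit. The ring, once closed, has N2-C9 measuring 1.40 Å at the product end of the path and N5-C3 measuring 1.44 Å.

How far have the bonds come at the saddle point? By bond order is meant the Wiberg bond order in the IAO basis, by charge the IAO charge, at B3LYP-D3(BJ)/def2-SVP. The forming bonds show N2-C9 with a bond order of 0.33 at the transition state and N5-C3 with a bond order of 0.25. Inside the partners the same geometry has N5-N6 with a bond order of 1.34, N2-N6 with a bond order of 1.29 and C3-C9 with a bond order of 2.46. N2-C9 has made 30% of its change in bond order, and N5-C3 has made 25% of its change in bond order. The two forming bonds have made 28% of their change in bond order on average, with a synchronicity of 0.91 at the transition state. As to the place of the saddle point along the path, the blind forecast that the transition state would be central does not hold: the transition state is early.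

The remaining question is how high the climb to this geometry stands. The level is ωB97M-V/def2-TZVP//B3LYP-D3(BJ)/def2-SVP in the gas phase and the energies are given in free energy (harmonic, 1 atm), unless something else is named; a barrier is counted from the separated molecules. The electronic distortion energy of partner B at B3LYP-D3(BJ)/def2-SVP in the gas phase, 11.7 kcal/mol, is larger than that of partner A, 6.0 kcal/mol. The 6.0 kcal/mol of electronic energy to distort partner A, the 11.7 kcal/mol of electronic energy to distort partner B and the electronic interaction energy of -9.9 kcal/mol between them add up to the barrier of 7.8 kcal/mol in electronic energy above the separated molecules at B3LYP-D3(BJ)/def2-SVP in the gas phase. The step as a whole comes with a reaction energy in free energy (harmonic, 1 atm) between the separate, relaxed molecules of the two sides at ωB97M-V/def2-TZVP//B3LYP-D3(BJ)/def2-SVP in the gas phase that comes to -53.0 kcal/mol. To get there, the two molecules have to pass a barrier in free energy (harmonic, 1 atm) above the separated molecules at ωB97M-V/def2-TZVP//B3LYP-D3(BJ)/def2-SVP in the gas phase that comes to 27.4 kcal/mol. The blind forecast of 26.0 kcal/mol for the barrier in free energy (harmonic, 1 atm) above the separated molecules at ωB97M-V/def2-TZVP//B3LYP-D3(BJ)/def2-SVP in the gas phase lies 1.4 kcal/mol under the calculated value and counts as a hit.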